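`Cl[C:6]#[N+:3][O-:9].CO/[CH:5]=[CH:4]/C=O`

We start with the ring of five atoms in which the bonds change: C6, N3 and O9 come from `[O-:9][N+:3]#[C:6]Cl`, while C4 and C5 come from the carbon-carbon double bond of its partner. Let us walk round that ring on the board. C6 carries the chlorine and is bonded to N3, and N3 is bonded to O9. The two ends of this three-atom unit, C6 and O9, are the atoms that reach out to the partner. Two bonds form, C6-C5 and O9-C4. In the drawing, C6-N3 is a triple bond in the reactant and a double bond in the product, and C5-C4 drops to a single bond. C4 carries the aldehyde group in both reactions.

Now for the one change. In `CO/[CH:5]=[CH:4]/C=O`, C5 carries a methoxy group, and in `O=C/[CH:4]=[CH:5]/c1ccco1`, C5 carries a 2-furyl group. Nothing else differs. The varied group therefore sits directly on an atom of the ring, and that atom takes a new bond, C6-C5. O9-C4 is the new bond at the neighbouring carbon.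

That leaves us with some open questions. What happens to the barrier? What does C6-C5 look like at each saddle point? What about O9-C4? Where does each step end?

We need energies at this point. What follows is electronic energy at ωB97M-V/def2-TZVP on geometries from B3LYP-D3(BJ)/def2-SVP in the gas phase wherever nothing else is named, with each barrier counted from the separated molecules. Taking the barrier across the pair, from the methoxy member to the 2-furyl member the barrier in electronic energy above the separated molecules at ωB97M-V/def2-TZVP//B3LYP-D3(BJ)/def2-SVP in the gas phase goes down by 3.9 kcal/mol, from 13.0 kcal/mol to 9.1 kcal/mol.

Let us put the two saddle points next to each other, beginning at the carbon that carries the varied group. C6-C5 at the transition state of the 2-furyl member, 2.18 Å, is longer than that bond at the transition state of the methoxy member, 2.12 Å.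

Our next concern is the other new bond, along with how far the two new bonds have come. The bond orders are of Wiberg's kind, in the IAO basis, at B3LYP-D3(BJ)/def2-SVP. The two members are about the same in the O9-C4 distance and the mean share of their change in bond order that the two forming bonds have made, all at the transition state.

How evenly do the two new bonds develop in each member? The synchronicity at the transition state of the 2-furyl member, 0.81, is larger than that at the transition state of the methoxy member, 0.75.

And where along the path do the two saddle points stand? The transition state is early in both members.

We can now go to the far end of the step, where the ring is closed. The reaction energy in electronic energy between the separate, relaxed molecules of the two sides at ωB97M-V/def2-TZVP//B3LYP-D3(BJ)/def2-SVP in the gas phase for the methoxy member, -47.9 kcal/mol, is higher than that for the 2-furyl member, -51.7 kcal/mol.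

One comparison of the two barriers remains, and we write it on the board beneath the earlier one. The barrier in electronic energy above the separated molecules at B3LYP-D3(BJ)/def2-SVP in the gas phase for the methoxy member, 7.3 kcal/mol, is higher than that for the 2-furyl member, 4.2 kcal/mol.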